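`Fc1c(F)c(F)c(-c2ccc[c:9]([N:5]=[N+:2]=[N-:3])[n:7]2)c(F)c1F>>Fc1c(F)c(F)c(-c2ccc[c:9]3[n:5][n:2][n:3][n:7]23)c(F)c1F`

`c1cc(-c2ccoc2)[n:7][c:9]([N:5]=[N+:2]=[N-:3])c1>>c1cc(-c2ccoc2)[n:7]2[n:3][n:2][n:5][c:9]2c1`

The pair shown is made of two reactions of a single class: each time, from left to right as drawn, an azide-tetrazole ring closure.

The single change between the two structures is one substituent on the pyridine ring: a pentafluorophenyl group in the pentafluorophenyl member, a 3-furyl group in the 3-furyl member. The former is a benzene ring carrying five fluorine atoms; the latter is a furan ring, joined through a carbon separated from the ring oxygen by one further carbon. On the left-hand side of each reaction stands a pyridine with two substituents, this group and an azide. The azide chain runs from C9, the ring carbon next to the ring nitrogen N7, through N5 and N2 to N3, with a positive formal charge on N2 and a negative one on N3. On the right-hand side of each reaction stands a fused bicycle: a tetrazole ring of five atoms fused to the six-membered ring. The tetrazole ring is made up of C9, N5, N2, N3 and N7, and C9 and N7 belong to both rings. The new bond is N7-N3, which closes this ring. As drawn, no bond of the left-hand side is gone; the formal charges on N2 and N3 are gone. The changed group stands on none of these labelled atoms. On the left-hand side it is bonded to the ring carbon on the other side of N7 from C9, so the carbon bearing it is next to N7. On the right-hand side it stands on that same carbon, next to N7 at the ring fusion.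

Neither the kind of energy nor the medium changes: each number is an electronic reaction energy in the gas phase; reactants and products keep the structures optimised at B3LYP-D3(BJ)/def2-SVP, at whichever level their energy is computed; right-hand side less left-hand side, taken between the reactant and the product, each at its lowest located minimum: that is either member's reaction energy; a difference of 1.0 kcal/mol or less is too close to call; above that, the lower reaction energy is the more negative or less positive one.

At B3LYP-D3(BJ)/def2-SVP the pentafluorophenyl member shows a reaction energy of 2.4 kcal/mol, the 3-furyl member one of 0.0 kcal/mol: the 3-furyl member is lower in reaction energy by 2.4 kcal/mol.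

The reaction energies at B3LYP-D3(BJ)/def2-TZVP are 3.0 kcal/mol (the pentafluorophenyl member) and 0.3 kcal/mol (the 3-furyl member); the 3-furyl member's reaction energy is the lower of the two, by 2.7 kcal/mol.

The 3-furyl member's reaction energy less the pentafluorophenyl member's equals the energy of an exchange on paper, in which the 3-furyl member's reaction runs forwards and the pentafluorophenyl member's backwards.

Putting B3LYP-D3(BJ)/def2-TZVP in place of B3LYP-D3(BJ)/def2-SVP shifts the pentafluorophenyl member's reaction energy by +0.6 kcal/mol and the 3-furyl member's by +0.3 kcal/mol; that takes the difference from -2.4 kcal/mol to -2.7 kcal/mol: a change of 0.3 kcal/mol.

In this class, where 447 pairs of 391 reactions are counted, by size, reaction energies shift by 0.1 kcal/mol in the median and differences change by 0.1 kcal/mol; eight in ten differences change by no more than 0.3 kcal/mol; 162 pairs can be ranked at B3LYP-D3(BJ)/def2-SVP, and at B3LYP-D3(BJ)/def2-TZVP the ranking is unchanged in 153, reversed in none and lost, as too close, in 9; this pair is one of the pairs counted for the class.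

For one more pair from the class, the difference at B3LYP-D3(BJ)/def2-TZVP can be put equal to the one at B3LYP-D3(BJ)/def2-SVP, a rule that is off by 0.3 kcal/mol or less eight times out of ten; in 153 of the 162 ranked pairs the lower member stays the same; for a single reaction energy the median shift, 0.1 kcal/mol, is not above the 0.1 kcal/mol by which a difference changes; the counts compare one setting with the other and give no verdict on either level.

Carried over unchanged, this pair's difference would be off by 0.3 kcal/mol, within the 0.3 kcal/mol allowed; and the 3-furyl member keeps the lower reaction energy from B3LYP-D3(BJ)/def2-SVP to B3LYP-D3(BJ)/def2-TZVP.

How often such an estimate holds was counted on some computed cases of the class; for further cases it may hold less often.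

The reaction energies are better taken from ωB97M-V/def2-TZVP, which on the same geometries gives -2.7 kcal/mol for the pentafluorophenyl member and -4.7 kcal/mol for the 3-furyl member. In electronic energy each step is therefore downhill, not uphill.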